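`CC(=O)[CH:7]=[N+:2]=[N-:4].O=S(=O)(c1ccc(Cl)cc1)[C:5]#[N:1]`

Which bonds does this step make between its two molecules, and what stands at the atoms that carry them? An acetyl group and one hydrogen sit on C7 of the diazo compound `CC(=O)[CH:7]=[N+:2]=[N-:4]`, where C7 is double-bonded to N2 and N2 is double-bonded to N4; as drawn, N2 carries a positive formal charge and N4 a negative one. A sulfonyl group sits on C5 of the nitrile `O=S(=O)(c1ccc(Cl)cc1)[C:5]#[N:1]`: C5 is bonded to its sulfur and triple-bonded to N1, and the same sulfur carries two oxygens and a para-chlorophenyl ring. The right side holds one molecule, `CC(=O)[C@@H:7]1[N:2]=[N:4][N:1]=[C:5]1S(=O)(=O)c1ccc(Cl)cc1`. As drawn, from left to right, this step is a 1,3-dipolar cycloaddition of a diazo compound to a nitrile.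

Two bonds are new on the product side. C7-C5 joins the diazo carbon to the nitrile carbon, and N4-N1 joins the terminal diazo nitrogen to the nitrile nitrogen. No bond between two atoms is gone outright. C7-N2 drops to a single bond, and C5-N1 drops to a double bond. The product has a five-membered ring of two carbons and three nitrogens, in the sequence C7, N2, N4, N1, C5. Its drawing carries no formal charges. C7 in the product has four partners, namely hydrogen, the acetyl carbon, N2 and C5, and it is drawn as a stereocentre of one defined configuration. C5 in the product is bonded to the sulfonyl sulfur, to C7 and to N1.

Each reaction energy is taken between the separate, relaxed molecules of the two sides; one set of geometries, optimised at B3LYP-D3(BJ)/def2-SVP, serves both levels; all energies are electronic energies in the gas phase. The reaction energy of this step is -13.3 kcal/mol at B3LYP-D3(BJ)/def2-SVP, -6.4 kcal/mol at B3LYP-D3(BJ)/def2-TZVP; the shift is +6.9 kcal/mol. Among the 63 steps counted for this class, the median shift is +4.6 kcal/mol, with eight of ten between +3.6 kcal/mol and +6.5 kcal/mol; this step, one of those counted, lies over that span. Given a further step of the class, the estimate of the reaction energy at B3LYP-D3(BJ)/def2-TZVP is the value at B3LYP-D3(BJ)/def2-SVP plus 4.6 kcal/mol, give or take 1.9 kcal/mol, that span's farthest reach from its median; it is the shift's spread that the margin measures: how near either level comes to the true value is another matter. This step by the rule: -13.3 kcal/mol plus 4.6 kcal/mol comes to -8.7 kcal/mol, where B3LYP-D3(BJ)/def2-TZVP gives -6.4 kcal/mol, a gap of 2.3 kcal/mol, outside the margin.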